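`COc1ccc([C:5]2=[CH:9][O:4][C:3]2(C)C)cc1>>COc1ccc([C:5]([CH:9]=[O:4])=[C:3](C)C)cc1`

`CCC(=O)[C:5]1=[CH:9][O:4][C:3]1(C)C>>CCC(=O)[C:5]([CH:9]=[O:4])=[C:3](C)C`

Taken from left to right as drawn, the one reaction is a four-electron ring opening of a 2H-oxete and so is the other.

Both the 4-methoxyphenyl member and the propanoyl member start from the same core, a four-membered ring with one oxygen in it. Read round that ring, C5 is doubly bonded to C9, C9 singly to O4, O4 singly to C3, and C3 singly back to C5; C3 carries two methyl groups and C9 a hydrogen. On the right-hand side of each reaction the ring is gone and the atoms form an open chain: C9 and O4 make an aldehyde group on C5, and C5 is doubly bonded to C3. The bond changes are the same in both reactions. O4-C3 breaks, and no new pair of atoms is joined. O4-C9 rises to a double bond, C5-C3 rises to a double bond, and C9-C5 drops to a single bond. The one group that is changed hangs on C5, on the left-hand side and the right-hand side alike, so it stands directly on an atom whose bonds change. In the 4-methoxyphenyl member C5 is bonded to a carbon of the benzene ring, with the methoxy group opposite it on that ring. In the propanoyl member C5 is bonded to the carbonyl carbon of the propanoyl group.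

The four numbers rest on the structures optimised at B3LYP-D3(BJ)/def2-SVP; reaction energies are ranked with their signs, the more negative being the lower, and not ranked at 1.0 kcal/mol or less apart; the reaction energies compared are electronic ones, for the gas phase; right-hand side less left-hand side, taken between the reactant and the product, each at its lowest located minimum: that is either member's reaction energy.

At B3LYP/def2-SVP the 4-methoxyphenyl member shows a reaction energy of -18.5 kcal/mol, the propanoyl member one of -15.0 kcal/mol; the 4-methoxyphenyl member's reaction energy is the lower of the two, by 3.5 kcal/mol.

The 4-methoxyphenyl member's reaction energy at B3LYP-D3(BJ)/def2-SVP amounts to -19.6 kcal/mol, the propanoyl member's to -16.0 kcal/mol; the two differ by 3.6 kcal/mol, with the 4-methoxyphenyl member the lower.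

Subtracting the 4-methoxyphenyl member's reaction energy from the propanoyl member's gives the energy of a formal exchange: the propanoyl member's reaction forwards, the 4-methoxyphenyl member's backwards.

From B3LYP/def2-SVP to B3LYP-D3(BJ)/def2-SVP, -1.1 kcal/mol is the shift of the 4-methoxyphenyl member's reaction energy and -1.0 kcal/mol that of the propanoyl member's: the difference goes from +3.5 kcal/mol to +3.6 kcal/mol, a change of 0.1 kcal/mol.

Within the class (368 counted pairs from 264 reactions), a reaction energy shifts by 0.6 kcal/mol in the median, a difference by 0.3 kcal/mol (sizes only); eight in ten differences change by 0.6 kcal/mol at most; a lower member can be named at B3LYP/def2-SVP in 310 pairs: at B3LYP-D3(BJ)/def2-SVP the same member is lower in 297, the other in none, and the call is too close in 13; that count includes this pair.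

If the pair is a new one of this class, the difference at B3LYP-D3(BJ)/def2-SVP can be put equal to the one at B3LYP/def2-SVP, a rule that is off by 0.6 kcal/mol or less eight times out of ten; the lower member stays the lower in 297 of 310 pairs that can be ranked; the 0.3 kcal/mol of a difference compares with 0.6 kcal/mol for a reaction energy on its own: at least double; the counts compare one setting with the other and give no verdict on either level.

In this pair the difference changes by 0.1 kcal/mol, within the rule's 0.6 kcal/mol; at B3LYP/def2-SVP as at B3LYP-D3(BJ)/def2-SVP, the lower reaction energy belongs to the 4-methoxyphenyl member.

How often such an estimate holds was counted on some computed cases of the class; for further cases it may hold less often.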